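`O=c1o[cH:5][cH:9][cH:4][cH:3]1.FC(F)(F)[CH:7]=[CH2:6]>>O=C1O[C@@H:5]2[CH:9]=[CH:4][C@H:3]1[C@@H:7](C(F)(F)F)[CH2:6]2`

`O=c1o[cH:5][cH:9][cH:4][cH:3]1.C1CC1[CH:7]=[CH2:6]>>O=C1O[C@@H:5]2[CH:9]=[CH:4][C@H:3]1[C@@H:7](C1CC1)[CH2:6]2`

As drawn, from left to right, either reaction is a Diels-Alder reaction of a 2-pyrone with an alkene.

The diene is the same in the trifluoromethyl member and the cyclopropyl member: the pyrone, an unsaturated six-membered lactone whose ring holds one oxygen atom and five carbon atoms. Its diene ends are C3, bonded to the carbonyl carbon, and C5, bonded to the ring oxygen, with C4 and C9 between them. The partner in each member is an alkene with the double bond C7-C6, and C6 is a methylene end. Two bonds form, C3-C7 and C5-C6, and no bond breaks as drawn. C3-C4, C9-C5 and C7-C6 each drop to a single bond, and C4-C9 rises to a double bond. The one change from member to member is the group on C7: a trifluoromethyl group in the trifluoromethyl member, a cyclopropyl group in the cyclopropyl member. This group sits directly on a reacting atom, the alkene carbon that gains the new bond to C3. Each product is a bridged bicyclic lactone with three two-atom bridges. C3 and C5 are its bridgeheads, linked through the C4-C9 alkene, through the lactone unit, and through C7 and C6.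

A barrier means, for both members, the height above the separated molecules; no lower barrier is named where the two lie within 1.0 kcal/mol; the barriers are given in electronic energy, in the gas phase; the energies at both levels rest on the geometries optimised at B3LYP-D3(BJ)/def2-SVP.

For the trifluoromethyl member the barrier at B3LYP-D3(BJ)/def2-SVP is 14.4 kcal/mol, for the cyclopropyl member it is 16.4 kcal/mol, a gap of 2.0 kcal/mol with the trifluoromethyl member as the lower.

At ωB97M-V/def2-TZVP the barrier is 19.3 kcal/mol for the trifluoromethyl member and 20.4 kcal/mol for the cyclopropyl member; the trifluoromethyl member's is the lower by 1.1 kcal/mol.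

From B3LYP-D3(BJ)/def2-SVP to ωB97M-V/def2-TZVP the trifluoromethyl member's barrier moves by +4.9 kcal/mol and the cyclopropyl member's by +4.0 kcal/mol: the gap (the cyclopropyl member's barrier less the trifluoromethyl member's) goes from +2.0 kcal/mol to +1.1 kcal/mol and so moves by 0.9 kcal/mol.

Among 178 counted pairs that 125 reactions of the class form, the sizes of the moves have these medians: 4.4 kcal/mol for a barrier, 0.5 kcal/mol for a gap; for eight of ten gaps the move is 1.1 kcal/mol or less; 128 of the pairs have a gap that is called at B3LYP-D3(BJ)/def2-SVP: at ωB97M-V/def2-TZVP the order is kept in 114 of these, turned round in 1 and too close to call in 13; the count takes in this pair too.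

For a further pair of this class, carry the gap over from B3LYP-D3(BJ)/def2-SVP to ωB97M-V/def2-TZVP unchanged and allow 1.1 kcal/mol, which covers eight cases of ten; the barriers themselves move at least twice as far: 4.4 kcal/mol in the median against 0.5 kcal/mol; none of these numbers says how accurate either level is.

With 0.9 kcal/mol, the move of this pair's gap lies within the allowance of 1.1 kcal/mol; the trifluoromethyl member has the lower barrier at B3LYP-D3(BJ)/def2-SVP and at ωB97M-V/def2-TZVP alike: the order holds.

How often such an estimate holds was counted on some computed cases of the class; for further cases it may hold less often.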